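`C/[CH:9]=[CH:8]/[CH:1]=[CH:5]/C#N.FC(F)(F)[CH:4]=[O:7]`

Before any number is quoted, what has to happen to the bonds? C9-C4 forms and C5-O7 forms. These two new bonds join the diene `C/[CH:9]=[CH:8]/[CH:1]=[CH:5]/C#N` to the aldehyde `[O:7]=[CH:4]C(F)(F)F`, and a ring closes. Within the diene, C9-C8 drops to a single bond and C1-C5 drops to a single bond, while C8-C1 rises to a double bond. In the aldehyde, C4-O7 drops to a single bond. With labels the whole step is `C/[CH:9]=[CH:8]/[CH:1]=[CH:5]/C#N.FC(F)(F)[CH:4]=[O:7]>>C[C@H:9]1[CH:8]=[CH:1][C@@H:5](C#N)[O:7][C@@H:4]1C(F)(F)F`. C9 bears a methyl group, C5 a cyano group and C4 the trifluoromethyl group. At the saddle point the reacting atoms form a ring of six atoms, and its shape is exo.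

How high is the barrier? A sceptic cannot take a bare figure for an answer. What kind of energy is meant, from which zero is it counted, with which method, and in which medium? One convention comes before any value: unless something else is named, an energy here is an electronic energy at ωB97M-V/def2-TZVP on geometries from B3LYP-D3(BJ)/def2-SVP in the gas phase, and a barrier is counted from the separated molecules. Under that convention the climb to the saddle point is a barrier in electronic energy above the separated molecules at ωB97M-V/def2-TZVP//B3LYP-D3(BJ)/def2-SVP in the gas phase that comes to 24.6 kcal/mol.

Is that the only value this saddle point can carry? The geometries can be kept as they are and the energy evaluated anew with other methods. What does each of them return? Side by side, on the geometries optimised at B3LYP-D3(BJ)/def2-SVP, the saddle point's and those of the minima on both sides, the barrier in electronic energy above the separated molecules in the gas phase comes to 17.9 kcal/mol at B3LYP-D3(BJ)/def2-SVP, 19.8 kcal/mol at M06-2X/6-31G(d), 21.7 kcal/mol at ωB97X-D/def2-SVP, 27.0 kcal/mol at ωB97X-D/def2-TZVP and 24.6 kcal/mol at ωB97M-V/def2-TZVP.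

How does each value stand against the method that produced the geometries? Taking the functionals in turn, set against B3LYP-D3(BJ)/def2-SVP, M06-2X/6-31G(d)//B3LYP-D3(BJ)/def2-SVP raises the barrier, counted from the separated molecules, by 1.9 kcal/mol, both in electronic energy in the gas phase. Next, set against B3LYP-D3(BJ)/def2-SVP, ωB97X-D/def2-SVP//B3LYP-D3(BJ)/def2-SVP raises the barrier, counted from the separated molecules, by 3.8 kcal/mol, both in electronic energy in the gas phase. And what comes of the same functional with the other basis set? There, set against B3LYP-D3(BJ)/def2-SVP, ωB97X-D/def2-TZVP//B3LYP-D3(BJ)/def2-SVP raises the barrier, counted from the separated molecules, by 9.1 kcal/mol, both in electronic energy in the gas phase.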